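`Fc1cccc([S@@:4]([CH2:9][CH:3]=[CH2:8])=[O:6])c1`

Reading the drawing first: S4 is the hub of `[CH2:8]=[CH:3][CH2:9][S@@:4](=[O:6])c1cccc(F)c1`. It carries O6 by a double bond, an aromatic ring of six carbons, and an allyl chain attached through its methylene carbon C9. The chain runs from C9 to C3, which bears one hydrogen, and ends in C8, a methylene end joined to C3 by the double bond. The aromatic ring has a fluorine meta to S4, away from the reacting atoms. S4 is also drawn with a defined configuration, so note that for later.

The step as drawn: `Fc1cccc([S@@:4]([CH2:9][CH:3]=[CH2:8])=[O:6])c1>>Fc1cccc([S:4][O:6][CH2:8][CH:3]=[CH2:9])c1`.

As drawn, from left to right, this step is a [2,3]-sigmatropic rearrangement of an allylic sulfoxide or selenoxide (the Mislow-Evans type).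

Five atoms take part: S4, O6, C9, C3 and C8. The two atoms that get joined are O6 and the alkene end C8, so C8-O6 forms. On the other side, C9-S4 breaks, and the allyl chain ends up attached through the opposite end from the one that held it on sulfur. Three more bonds change order: C3-C9 rises to a double bond, C8-C3 drops to a single bond, and S4-O6 drops to a single bond. At the saddle point the reacting atoms form a ring of five atoms, running S4, O6, C8, C3, C9 and back to S4.

What is new in `[CH2:9]=[CH:3][CH2:8][O:6][S:4]c1cccc(F)c1` is the chain of sulfur, oxygen and carbon: O6 now links S4 to C8, and S4 bears two single bonds, one to O6 and one to the aromatic ring. The product is drawn with no configuration at S4. The aromatic ring and its fluorine stay as they were.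

Both barriers count from the reactant at its lowest located minimum, at B3LYP-D3(BJ)/def2-SVP in the gas phase, with geometries and harmonic frequencies of that level; in this class one molecule passes through the saddle point.

The energy that vibrations keep at absolute zero, the zero-point energy, differs between starting point and saddle point: that difference is added.

This reaction's barrier: 11.3 kcal/mol in electronic energy, 10.7 kcal/mol with zero-point energy; the correction is -0.6 kcal/mol.

114 reactions counted for the class: a median correction of -0.7 kcal/mol, four in five between -1.0 kcal/mol and -0.5 kcal/mol.

Among these reactions a correction of -0.7 kcal/mol brought the electronic barrier to the one with zero-point energy, within a margin of 0.3 kcal/mol, in at least four cases in five.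

11.3 kcal/mol less 0.7 kcal/mol leaves 10.6 kcal/mol; computed: 10.7 kcal/mol; the gap, 0.1 kcal/mol, lies inside the margin. B3LYP-D3(BJ)/def2-SVP puts this step's electronic barrier too low: on the same geometries ωB97M-V/def2-TZVP gives 23.5 kcal/mol.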